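In `F[C:2](=[CH2:6])[CH:5]=[O:3].CCO[CH:1]=[CH2:7]>>CCO[C@@H:1]1[CH2:6][C:2](F)=[CH:5][O:3][CH2:7]1`, two bonds have to form, C6-C1 and O3-C7, and no bond breaks outright: C6-C2, C5-O3 and C1-C7 each drop to a single bond, and C2-C5 rises to a double bond. As drawn, from left to right, this step is a hetero-Diels-Alder reaction of a heterodiene with an alkene. The heterodiene is `F[C:2](=[CH2:6])[CH:5]=[O:3]`, the four-atom chain O3, C5, C2, C6: an aldehyde whose carbonyl carbon C5 carries one hydrogen and is joined to C2, which carries a fluorine and is double-bonded to the methylene end C6. The alkene is `CCO[CH:1]=[CH2:7]`, ethyl vinyl ether: C1 carries the ethoxy group and one hydrogen, and C7 is the methylene end. The methylene end C6 of the heterodiene pairs with the ethoxy-bearing carbon C1, and the carbonyl oxygen O3 pairs with the methylene end C7. At the saddle point the reacting atoms form a ring of six atoms, and the arrangement is endo, with ethoxy as the reference group. The product `CCO[C@H:1]1[CH2:7][O:3][CH:5]=[C:2](F)[CH2:6]1` has a new six-membered ring: O3 is a ring ether oxygen, C1 bears the ethoxy group as a ring carbon, and the fluorine on C2 stands on the ring double bond.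

The two barriers are taken from the separated molecules; one level serves throughout, B3LYP-D3(BJ)/def2-SVP, for geometries and harmonic frequencies too; free energies are for ideal gases at 1 atm each, 298.15 K; in this class two molecules meet at the saddle point. Three terms lead from the electronic barrier to the free energy of activation: zero-point energy, thermal enthalpy, and minus the temperature times the entropy, each as a change. This step's barrier: 24.8 kcal/mol in electronic energy, 39.3 kcal/mol in free energy; the correction is +14.5 kcal/mol. The entropy term alone comes to +13.8 kcal/mol: at the saddle point two molecules move as one unit, and free motion has turned into vibration. Four in five of 153 counted steps of the class show a correction from +13.8 kcal/mol to +15.5 kcal/mol, median +14.6 kcal/mol; this step's correction lies inside that range. A margin of 0.9 kcal/mol around the electronic barrier plus 14.6 kcal/mol took in at least four in five of these steps: keep it for a further step. Here: 24.8 kcal/mol plus 14.6 kcal/mol makes 39.4 kcal/mol, against 39.3 kcal/mol computed: 0.1 kcal/mol apart, inside the margin. This step's electronic barrier is better taken from ωB97M-V/def2-TZVP, which on the same geometries gives 32.6 kcal/mol.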